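`[CH3:5][OH:7].C/[N:3]=[CH:4]/c1cccnc1`

H5-C4 and H7-N3 are the bonds to be made, and H5-C5 and O7-H7 are the bonds to be broken, in `[CH3:5][OH:7].C/[N:3]=[CH:4]/c1cccnc1>>[CH2:5]=[O:7].C[NH:3][CH2:4]c1cccnc1`. As drawn, from left to right, this step is an uncatalysed transfer of two hydrogens from an alcohol to an imine. The alcohol is methanol, `[CH3:5][OH:7]`. Its carbon, C5, bears three hydrogens, one of which is H5, and its oxygen, O7, bears H7. The imine is `C/[N:3]=[CH:4]/c1cccnc1`, drawn with the E configuration. A double bond joins C4 to N3. N3 bears a methyl group, and C4 bears one hydrogen and a pyridine ring. This ring has six members, and one ring carbon separates its nitrogen from the ring carbon attached to C4. Both molecules are neutral as drawn, and neither carries a formal charge. H5 is the hydrogen shared by the forming bond H5-C4 and the breaking bond H5-C5. H7 is likewise shared by the forming bond H7-N3 and the breaking bond O7-H7. The two bonds between heavy atoms stay in place with a new order: C5-O7 rises to a double bond, and C4-N3 drops to a single bond. No bond forms between a heavy atom of methanol and a heavy atom of the imine, so two separate molecules stand on the product side. The pyridine ring, the methyl group on N3 and the two remaining hydrogens on C5 carry no labels and take no part in the bond changes. The products are formaldehyde, `C=O`, with its new carbon-oxygen double bond, and the secondary amine `C[NH:3][CH2:4]c1cccnc1`, in which C4 now bears two hydrogens and N3 bears one. In this class two molecules meet at the saddle point; level, geometries and harmonic frequencies: B3LYP-D3(BJ)/def2-SVP; ideal gases, 298.15 K, 1 atm each; barriers count from the separated molecules. Added here are the changes in zero-point energy and thermal enthalpy and the entropy term, which is minus the temperature times the change in entropy. The barrier goes from 21.2 kcal/mol in electronic energy to 31.4 kcal/mol in free energy: by +10.2 kcal/mol. By itself the entropy term is +12.5 kcal/mol: two molecules that moved freely are one unit at the saddle point, and that motion is now vibration. 76 reactions counted for the class: a median correction of +10.6 kcal/mol, four in five between +10.0 kcal/mol and +12.3 kcal/mol; here it lies inside that range. A margin of 1.7 kcal/mol around the electronic barrier plus 10.6 kcal/mol took in at least four in five of these reactions: keep it for a further reaction. Here: 31.8 kcal/mol by the sum, 31.4 kcal/mol by the calculation: 0.4 kcal/mol apart, inside the margin. B3LYP-D3(BJ)/def2-SVP puts this step's electronic barrier too low: on the same geometries ωB97M-V/def2-TZVP gives 31.6 kcal/mol.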